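`CO[C:9]1=[C:8](c2ncco2)[CH2:4][C:2](=O)[O:5][CH2:1]1`

C8 carries an oxazole ring, joined through the ring carbon that stands between the nitrogen and the oxygen of that ring, and C9 carries a methoxy group. These two carbons are the ends of the one carbon-carbon double bond of the main ring, so the two groups stand on neighbouring alkene carbons. C4 is a methylene group, bonded to C8 on one side and to the carbonyl carbon C2 on the other. C1 is a second methylene group, bonded to C9 on one side and to the ring oxygen O5 on the other. C2 bears the carbonyl oxygen and is bonded to O5, so C2 and O5 belong to the ester group of the ring.

The reactant `CO[C:9]1=[C:8](c2ncco2)[CH2:4][C:2](=O)[O:5][CH2:1]1` is a six-membered ring of five carbons and one oxygen. All six ring atoms carry a label: C1, C2, C4, C8, C9 and O5.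

In this step the ring opens at two places: C4-C2 breaks and C1-O5 breaks. The fragment that leaves holds C2, its carbonyl oxygen and O5, and O5-C2 rises to a double bond, which gives carbon dioxide, `O=C=O`. In the remaining chain of four carbons, C4-C8 rises to a double bond, C9-C1 rises to a double bond, and C8-C9 drops to a single bond. The product `[CH2:1]=[C:9](OC)[C:8](=[CH2:4])c1ncco1` is an open chain running C4, C8, C9, C1, with a methylene group at each end. The oxazole ring stays on C8 and the methoxy group stays on C9, and these are now the two inner carbons of the chain. The atoms of the oxazole ring and of the methoxy group carry no labels, and none of their bonds changes. The whole step as drawn, with labels on the reacting atoms: `CO[C:9]1=[C:8](c2ncco2)[CH2:4][C:2](=O)[O:5][CH2:1]1>>CO[C:9]([C:8](c1ncco1)=[CH2:4])=[CH2:1].O=[C:2]=[O:5]`.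

As drawn, this reaction is a retro-hetero-Diels-Alder loss of carbon dioxide from a 3,6-dihydro-2-pyranone to a diene; a card of that class is counted over 38 such reactions that we have computed ourselves, each with a path that joins its two ends; all of them start from a 3,6-dihydro-2-pyranone with groups at positions 4 and 5, and have an aryl or hetaryl group as their varied group. At ωB97M-V/def2-TZVP//B3LYP-D3(BJ)/def2-SVP in the gas phase, all energies are electronic; a barrier counts from the minimum at the reactant end of the path. The card's barriers have a median of 44.5 kcal/mol; eight of ten lie between 43.0 kcal/mol and 48.5 kcal/mol. With each member left out in turn, the median of the others misses its barrier by 1.7 kcal/mol on the mean and comes within two kcal/mol for 71% of them. Left out in its turn, this reaction is given 44.5 kcal/mol. Computed for this reaction itself, the barrier is 48.6 kcal/mol. That lies at the upper edge of the span of the card's middle eight tenths. The estimate came out 4.1 kcal/mol too low, a miss larger than the card's mean error of 1.7 kcal/mol. At the saddle point, for C4-C2 the card's middle eight tenths run from 1.70 Å to 1.78 Å, the card's estimate is 1.75 Å, the calculated length 1.70 Å; for C1-O5 the card's middle eight tenths run from 2.17 Å to 2.25 Å, the card's estimate is 2.22 Å, the calculated length 2.23 Å. By how far its bonds have changed, this is a central transition state.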